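Start with the groups around the reacting atoms of `C[C:5](=[CH2:3])[O:2][CH2:8]/[CH:4]=[CH:6]/CO`. C5 carries a methyl group, is joined to the methylene end C3 by a double bond, and is bound to O2. O2 is tied to the methylene C8, next comes C4, and C4 is doubly bonded to C6, which bears a hydroxymethyl group. To reach `C[C:5]([CH2:3][C@@H:6](CO)[CH:4]=[CH2:8])=[O:2]`, C3-C6 forms and O2-C8 breaks. C5-O2 rises to a double bond and so does C8-C4, while C3-C5 drops to a single bond and C4-C6 drops to a single bond. At the saddle point the reacting atoms form a ring of six atoms, in the boat shape.

The forecaster reasoned that the methyl group on C5 should put the barrier somewhat under that of the unsubstituted parent. It reasoned that the boat arrangement would cost extra over a chair, so the barrier was expected to end up above the chair value. For the reaction energy, the forecaster expected a large gain from turning the enol ether into a methyl ketone. It thought that part of this gain would be given back, because a trans disubstituted alkene is exchanged for a terminal one. The hydroxyl group was expected to recover a small amount through a weak contact with the ketone oxygen.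

A convention comes before any number: energies are given in electronic energy at ωB97M-V/def2-TZVP//B3LYP-D3(BJ)/def2-SVP in the gas phase, unless something else is named, and a barrier is counted from the reactant at its lowest located minimum. For this rearrangement the calculation finds a 36.0 kcal/mol barrier in electronic energy above the reactant at its lowest located minimum at ωB97M-V/def2-TZVP//B3LYP-D3(BJ)/def2-SVP in the gas phase. On the height of the climb, the blind forecast of 32.0 kcal/mol for the barrier in electronic energy above the reactant at its lowest located minimum at ωB97M-V/def2-TZVP//B3LYP-D3(BJ)/def2-SVP in the gas phase was 4.0 kcal/mol too low. The two sides of the step are separated by a reaction energy of -21.1 kcal/mol in electronic energy between the separate, relaxed molecules of the two sides at ωB97M-V/def2-TZVP//B3LYP-D3(BJ)/def2-SVP in the gas phase. The blind forecast of -18.0 kcal/mol for the reaction energy in electronic energy between the separate, relaxed molecules of the two sides at ωB97M-V/def2-TZVP//B3LYP-D3(BJ)/def2-SVP in the gas phase was 3.1 kcal/mol too high.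

The same saddle point can be quoted in other kinds of energy. With the vibrational ground level included there is a 34.3 kcal/mol barrier in electronic energy with zero-point energy above the reactant at its lowest located minimum at ωB97M-V/def2-TZVP//B3LYP-D3(BJ)/def2-SVP in the gas phase. The thermal terms then lead to a 34.0 kcal/mol barrier in enthalpy above the reactant at its lowest located minimum at ωB97M-V/def2-TZVP//B3LYP-D3(BJ)/def2-SVP in the gas phase. In its plain harmonic form the next kind comes out as a 35.3 kcal/mol barrier in free energy (harmonic, 1 atm) above the reactant at its lowest located minimum at ωB97M-V/def2-TZVP//B3LYP-D3(BJ)/def2-SVP in the gas phase. The free energy of activation is the difference in free energy between the saddle point and the reactant, and it is the quantity that enters a rate expression. Treating the soft vibrations separately leaves a 34.9 kcal/mol barrier in free energy (low modes after Grimme, 1 atm) above the reactant at its lowest located minimum at ωB97M-V/def2-TZVP//B3LYP-D3(BJ)/def2-SVP in the gas phase. With the other standard state one has a 34.9 kcal/mol barrier in free energy (low modes after Grimme, 1 M) above the reactant at its lowest located minimum at ωB97M-V/def2-TZVP//B3LYP-D3(BJ)/def2-SVP in the gas phase.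

Next, the method is changed while the structures stay fixed: on the geometries optimised at B3LYP-D3(BJ)/def2-SVP, the saddle point's and those of the minima on both sides, the barrier in electronic energy above the reactant at its lowest located minimum in the gas phase comes to 29.5 kcal/mol at B3LYP-D3(BJ)/def2-SVP, 28.5 kcal/mol at B3LYP-D3(BJ)/def2-TZVP, 36.3 kcal/mol at M06-2X/6-311+G(d,p), 37.3 kcal/mol at M06-2X/6-31G(d) and 36.0 kcal/mol at ωB97M-V/def2-TZVP. Against the method of the geometries, in electronic energy in the gas phase, the change from B3LYP-D3(BJ)/def2-SVP to B3LYP-D3(BJ)/def2-TZVP//B3LYP-D3(BJ)/def2-SVP lowers the barrier, counted from the reactant at its lowest located minimum, by 1.1 kcal/mol. With another functional, in electronic energy in the gas phase, the change from B3LYP-D3(BJ)/def2-SVP to M06-2X/6-311+G(d,p)//B3LYP-D3(BJ)/def2-SVP raises the barrier, counted from the reactant at its lowest located minimum, by 6.7 kcal/mol. Solvent models come at the end. For the polar medium, going from the gas phase to the SMD (solvation model based on density) continuum model of acetonitrile at B3LYP-D3(BJ)/def2-SVP, in electronic energy, moves the barrier, counted from the reactant at its lowest located minimum, by 0.9 kcal/mol, which counts as about the same. For the hydrocarbon medium, going from the gas phase to the SMD (solvation model based on density) continuum model of toluene at B3LYP-D3(BJ)/def2-SVP, in electronic energy, moves the barrier, counted from the reactant at its lowest located minimum, by 0.4 kcal/mol, which counts as about the same.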